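`CCOC(=O)[C@@:3]1(C(F)(F)F)[CH2:5][C:1](=O)[O:6]1`

On C3 of the reactant in `CCOC(=O)[C@@:3]1(C(F)(F)F)[CH2:5][C:1](=O)[O:6]1>>CCOC(=O)[C:3](C(F)(F)F)=[CH2:5].O=[C:1]=[O:6]` sit an ethyl ester group and a trifluoromethyl group, and the neighbouring ring atom C5 is a methylene carbon with two hydrogens. The step drawn here, read from left to right, is a loss of carbon dioxide from a beta-lactone ([2+2] cycloreversion to an alkene). The reactant `CCOC(=O)[C@@:3]1(C(F)(F)F)[CH2:5][C:1](=O)[O:6]1` is a four-membered ring of three carbons and one oxygen. In this ring C3 is bonded to C5 and to the ring oxygen O6, while C1 carries C5, O6 and an exocyclic carbonyl oxygen. C3 is the one stereocentre of the drawing. The product side holds two separate molecules. One is the alkene `[CH2:5]=[C:3](C(=O)OCC)C(F)(F)F`, in which C3 and C5 are the doubly bonded carbons, C5 is a terminal methylene end, and the ester and trifluoromethyl groups both stand on C3. The other is carbon dioxide `O=[C:1]=[O:6]`, made up of C1 and its two oxygens. C5-C1 breaks, and C3-O6 breaks. C5-C3 rises to a double bond, and O6-C1 rises to a double bond. Each of these two pairs of atoms is already bonded in the reactant, so no new pair of atoms is joined. The stereocentre at C3 is lost in the alkene, where C3 has three neighbours. Reaction energies are differences between the separate, relaxed molecules of the two sides; all energies are electronic energies in the gas phase; the geometries come from B3LYP-D3(BJ)/def2-SVP and stay the same at both levels. At B3LYP/def2-SVP this step's reaction energy is -18.3 kcal/mol; at B3LYP-D3(BJ)/def2-SVP it is -14.4 kcal/mol: the reaction energy shifts by +3.9 kcal/mol. Among the 172 steps counted for this class, the same change of level shifts the reaction energy by +4.2 kcal/mol in the median, by +3.4 kcal/mol to +4.8 kcal/mol in eight of ten; among those counted, this step lies inside that span. On a further step of the class, its reaction energy at B3LYP/def2-SVP plus 4.2 kcal/mol stands for the one at B3LYP-D3(BJ)/def2-SVP; the margin is 0.8 kcal/mol, as far as that span reaches from the median; the margin is on the shift between the two levels alone, not on how accurate either level is. Applied to this step, the rule turns -18.3 kcal/mol into -14.1 kcal/mol (plus 4.2 kcal/mol); at B3LYP-D3(BJ)/def2-SVP the calculation gives -14.4 kcal/mol, a gap of 0.3 kcal/mol, inside the margin.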